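A: First thought of the forecaster on seeing `CC(=O)N(C)[C:7]1=[CH:2][C@@H:9]([SiH3:3])[CH:6]=[CH:8]1>>CC(=O)N(C)[C:7]1=[CH:8][C@H:6]([SiH3:3])[CH:9]=[CH:2]1`: the silyl group on C9 would be the thing that moves.

B: Read me the drawing before we go further. What is bonded to what?

A: The ring has five members: C7, C2, C9, C6 and C8. On the left, C9 is the saturated ring carbon and carries Si3. The amide nitrogen stands on C7, and the double bonds are C7-C2 and C6-C8. On the right, Si3 sits on C6, and the double bonds are C9-C2 and C8-C7. So Si3-C6 forms and Si3-C9 breaks. C9-C2 and C8-C7 each rise to a double bond, and C6-C8 and C7-C2 each drop to a single bond. The step drawn here, read from left to right, is a [1,5]-sigmatropic shift of a silyl group around a cyclopentadiene ring.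

B: What did the forecaster make of the amide group on C7?

A: The forecaster reasoned that this group would stay a vinylic substituent away from both C9 and C6. It concluded that those two carbons would be electronically near-equivalent.

B: And what would set the height of the barrier?

A: The forecaster argued that silicon should bridge two ring carbons with ease. It thought that the soft bond from silicon to carbon should make the shift facile. The nitrogen lone pair was thought to lower the barrier a little further.

B: What would the saddle point look like?

A: The forecaster pictured silicon bridging midway between C9 and C6. Both silicon-carbon distances should stretch past a normal single bond. It concluded that the transition state should be symmetric and central.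

B: Then let us go to the calculation. On what footing do the energies stand?

A: The level is ωB97M-V/def2-TZVP//B3LYP-D3(BJ)/def2-SVP in the gas phase and the energies are given in enthalpy, unless something else is named; a barrier is counted from the reactant at its lowest located minimum.

B: How do the two sides of the drawing compare?

A: They are separated by a reaction energy of 0.0 kcal/mol in enthalpy between the separate, relaxed molecules of the two sides at ωB97M-V/def2-TZVP//B3LYP-D3(BJ)/def2-SVP in the gas phase.

B: And how high is the climb between them?

A: The calculation gives a barrier of 12.1 kcal/mol in enthalpy above the reactant at its lowest located minimum at ωB97M-V/def2-TZVP//B3LYP-D3(BJ)/def2-SVP in the gas phase. The blind forecast of 13.5 kcal/mol for the barrier in enthalpy above the reactant at its lowest located minimum at ωB97M-V/def2-TZVP//B3LYP-D3(BJ)/def2-SVP in the gas phase lies 1.4 kcal/mol over the calculated value and counts as a hit.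

B: Now the geometry. What are the end points for silicon?

A: The path starts with Si3-C9 measuring 1.92 Å at the reactant end of the path and closes with Si3-C6 measuring 1.92 Å at the product end of the path.

B: And at the saddle point?

A: The optimised structure has Si3-C6 measuring 2.16 Å at the transition state. The forecast of 2.22 Å for Si3-C6 is 0.06 Å longer than the calculated value and counts as a hit. The other contact comes with Si3-C9 measuring 2.16 Å. The forecast of 2.22 Å for Si3-C9 is 0.06 Å longer than the calculated value and counts as a hit.

B: How is the bonding described there?

A: By bond order is meant the Wiberg bond order in the IAO basis, by charge the IAO charge, at B3LYP-D3(BJ)/def2-SVP. The ring carbons that carry silicon show C9 with a charge of -0.35 e at the reactant end of the path and C9 with a charge of -0.24 e at the transition state. Their partner across the shift has C6 with a charge of -0.15 e at the reactant end of the path and C6 with a charge of -0.24 e at the transition state.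

B: What do the ring bonds look like at that point?

A: One pair shows a C9-C2 bond order of 1.34 and a C6-C8 bond order of 1.35. The other pair shows a C8-C7 bond order of 1.40 and a C7-C2 bond order of 1.41.

B: And the two bonds to silicon?

A: The saddle point has an Si3-C6 bond order of 0.43 and an Si3-C9 bond order of 0.43. Si3-C6 has covered 50% of the way to its product bond order, and Si3-C9 has covered 50% of the way to its product bond order. On average the two forming and breaking bonds stand at 50% of their change in bond order. The blind forecast that the transition state would be central holds: this is a central transition state.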